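`CO[c:3]1[cH:4][cH:5]o[cH:6]1.C[CH:2]=[O:9]>>CO[C:3]1=[CH:4][C@H:5]2O[C@@H:6]1[O:9][C@H:2]2C`

`CO[c:3]1[cH:4][cH:5]o[cH:6]1.C1CC1[CH:2]=[O:9]>>CO[C:3]1=[CH:4][C@H:5]2O[C@@H:6]1[O:9][C@H:2]2C1CC1`

The two reactions drawn here belong to one class: read from left to right, each is a hetero-Diels-Alder reaction of a diene with a heterodienophile.

One change separates the two reactions: the group on C2 of the aldehyde, a methyl group in the methyl member and a cyclopropyl group in the cyclopropyl member. Everything else is drawn alike. The other partner in both is one furan, a five-membered ring with one oxygen, holding a methoxy group on C3. The ring oxygen links C5 and C6, and C3 is bonded to C4 and C6. The aldehyde is acetaldehyde in the methyl member and cyclopropanecarbaldehyde in the cyclopropyl member, with C2 double-bonded to O9 and carrying one hydrogen. Two bonds form in both: C5-C2 and C6-O9. No bond breaks outright. C2-O9, C5-C4 and C3-C6 each drop to a single bond, and C4-C3 rises to a double bond. Note for later: the varied group sits directly on a reacting atom, C2, which gains a bond to C5. Each product is an oxygen-bridged bicycle with C5 and C6 as bridgeheads, linked by the old ring oxygen, by C4 and C3, and by C2 and O9.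

The level and the medium stay the same throughout: B3LYP-D3(BJ)/def2-SVP, in the gas phase; either member's barrier starts from the separated molecules; both kinds of energy rest on the geometries computed at B3LYP-D3(BJ)/def2-SVP, and the harmonic frequencies are computed there too; no lower barrier is named where the two lie within 1.0 kcal/mol; the zero-point-corrected energy is the electronic energy plus the zero-point energy of the harmonic vibrations.

In electronic energy the calculation gives 24.2 kcal/mol for the methyl member and 26.7 kcal/mol for the cyclopropyl member; the methyl member's is the lower by 2.5 kcal/mol.

For the methyl member the barrier in the zero-point-corrected energy is 26.3 kcal/mol, for the cyclopropyl member it is 28.2 kcal/mol: the two lie 1.9 kcal/mol apart, and the methyl member has the lower barrier.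

The methyl member's barrier moves by +2.1 kcal/mol from electronic energy to the zero-point-corrected energy, the cyclopropyl member's by +1.5 kcal/mol; taken as the cyclopropyl member's barrier less the methyl member's, the gap is +2.5 kcal/mol in electronic energy and +1.9 kcal/mol in the zero-point-corrected energy, a move of 0.6 kcal/mol.

Among 509 counted pairs that 516 reactions of the class form, the same change of the kind of energy moves a barrier by 2.1 kcal/mol in the median and a pair's gap by 0.2 kcal/mol, sizes without sign; eight of ten gaps move by 0.4 kcal/mol or less; 357 of the pairs have a gap that is called in electronic energy: in the zero-point-corrected energy the order is kept in 344 of these, turned round in none and too close to call in 13; this pair is one of those counted.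

Where a further pair of the class comes in, the estimate of the gap in the zero-point-corrected energy is the gap in electronic energy, to within 0.4 kcal/mol in eight cases of ten; against a gap's 0.2 kcal/mol, a barrier's own median move is 2.1 kcal/mol: twice as much or more; these numbers are on the change of the kind of energy alone, not on how true the harmonic treatment is.

Worked on this pair: a move of 0.6 kcal/mol, beyond the allowance of 0.4 kcal/mol; the methyl member has the lower barrier in electronic energy and in the zero-point-corrected energy alike: the order holds.

How often such an estimate holds was counted on some computed cases of the class; for further cases it may hold less often.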